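The forecaster's first thought on seeing the structures should be mine too: what would the left side gain by becoming the right side? Here are both sides: `COB(OC)[C:6]1=[CH:8][C@@:1]2(C)[N:3]=[N:5][C@@H:11]1[N:7]=[N:9]2>>COB(OC)[c:6]1[cH:11][n:5][n:3][c:1](C)[cH:8]1.[N:7]#[N:9]`. The forecaster reasoned that the ring would gain full conjugation and that stable dinitrogen would leave. It judged the driving force to be enormous.

Now I read the left side for myself. I start at the two bridgeheads, C1 and C11. Three bridges of two atoms each join them: C8 and C6, N3 and N5, N9 and N7. Each bridge holds a double bond between its two atoms. C1 carries a methyl group. C11 carries a hydrogen. C8 carries a hydrogen too. C6 carries boron, and boron carries two methoxy groups.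

Next I ask what must change. Two bonds break: C1-N9 and N7-C11. That frees the bridge of N9 and N7 as one small molecule, `[N:7]#[N:9]`. N9-N7 is drawn double on the left and triple on the right. The other two bridges stay. The ring of C1, C8, C6, C11, N5 and N3 has six atoms, and on the right it stands as `COB(OC)c1cnnc(C)c1`.

The step drawn here, read from left to right, is a retro-Diels-Alder loss of dinitrogen from the bicyclic adduct of an azine and an alkyne.

The forecaster reasoned that such a driving force should give a transition state close to the reactant. It expected the two breaking bonds to be stretched only modestly from a normal single-bond length. The forecaster argued that little reorganization would be needed before the bonds let go. The forecaster concluded that the barrier should stay small and that the transition state should be early. It thought that the methyl group on C1 would help C1-N9 to loosen. It expected the boron group near C11 to give N7-C11 no such help. The forecaster inferred that C1-N9 would be a little longer than N7-C11 at the transition state.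

I turn to the calculation now, and I fix the setting. The setting, unless another is named: free energy (low modes after Grimme, 1 atm), ωB97M-V/def2-TZVP//B3LYP-D3(BJ)/def2-SVP, the gas phase, with a barrier measured from the reactant at its lowest located minimum.

I begin with the two sides of the step. Between them the calculation places a reaction energy of -72.0 kcal/mol in free energy (low modes after Grimme, 1 atm) between the separate, relaxed molecules of the two sides at ωB97M-V/def2-TZVP//B3LYP-D3(BJ)/def2-SVP in the gas phase.

Now the height of the pass. The transition state comes with a 2.1 kcal/mol barrier in free energy (low modes after Grimme, 1 atm) above the reactant at its lowest located minimum at ωB97M-V/def2-TZVP//B3LYP-D3(BJ)/def2-SVP in the gas phase. The blind forecast of 8.0 kcal/mol for the barrier in free energy (low modes after Grimme, 1 atm) above the reactant at its lowest located minimum at ωB97M-V/def2-TZVP//B3LYP-D3(BJ)/def2-SVP in the gas phase proved 5.9 kcal/mol too high.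

I move to the geometry and take C1-N9. The optimised structure has C1-N9 at 1.53 Å at the reactant end of the path and C1-N9 at 1.70 Å at the transition state. The forecast of 1.97 Å for C1-N9 proved 0.27 Å too long.

Same question for N7-C11. Here the path has N7-C11 at 1.52 Å at the reactant end of the path and N7-C11 at 1.67 Å at the transition state. The forecast of 1.90 Å for N7-C11 proved 0.23 Å too long.

Lengths are one view of a bond. I want the bonding as well, and for that I need a definition. By bond order is meant the Wiberg bond order in the IAO basis, by charge the IAO charge, at B3LYP-D3(BJ)/def2-SVP. The bond order of C1-N9 at the transition state, 0.68, and that of N7-C11, 0.72, are about the same.

I look at the pair that leaves. The departing unit shows an N9-N7 bond order of 2.21 at the transition state.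

Then I go round the six-membered ring, beginning on its nitrogen side. There I find an N5-N3 bond order of 1.82 and a C1-N3 bond order of 1.02. The same side holds a C11-N5 bond order of 1.04. On the carbon side I find a C1-C8 bond order of 1.09 and a C11-C6 bond order of 1.07.

I check the two leaving nitrogens as well. N9 carries a charge of -0.09 e on N9 at the reactant end of the path and a charge of -0.06 e on N9 at the transition state. N7 carries a charge of -0.08 e on N7 at the reactant end of the path and a charge of -0.05 e on N7 at the transition state.

How do the two breaking bonds move along the path? Along the path C1-N9 and N7-C11 change together. The path runs in one stage. The calculation assigns a synchronicity of 0.95 at the transition state. C1-N9 and N7-C11 are about equally far along at the transition state.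

One question remains: how much of the change has happened at the top? C1-N9 stands at 24% of its change in bond order at the transition state, and N7-C11 stands at 22% of its change in bond order. The two breaking bonds have made 23% of their change in bond order on average. The blind forecast that the transition state would be early holds: this is an early transition state.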